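Notes to self on what "the barrier" means for this substitution, `C[O-:9].C[CH:1](C)[Cl:3]>>C[O:9][CH:1](C)C.[Cl-:3]`. Start with the drawing. C1 carries two methyl groups, one hydrogen and the chlorine Cl3. O9 is the charged oxygen of `C[O-:9]`, and its only other neighbour is a methyl group. O9-C1 forms and C1-Cl3 breaks, and the negative charge ends on `[Cl-]`, next to the ether `COC(C)C`.

Now the view from the structures alone. The forecaster reasoned that the two methyl groups would get in the way of the incoming oxygen, and that this would push the barrier up. It thought that the same groups would feed some electron density to the carbon and soften that penalty slightly. The forecaster argued that the polar medium should stabilise the compact anion better than the charge-spread saddle point, so that a positive hill would be expected from the free partners. For the overall energy, the forecaster reasoned that swapping the bond to chlorine for a bond to oxygen should pay off. It thought that the charge would sit more comfortably on the larger ion, and that the medium would take back part of the gain.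

Before any energy, the convention for these notes: the level is ωB97M-V/def2-TZVP//B3LYP-D3(BJ)/ma-def2-SVP (with p functions on hydrogen) in a conductor-like polarizable continuum model of acetonitrile and the energies are given in electronic energy, unless something else is named; a barrier is counted from the separated molecules; the geometries were optimised in that medium too. For the passage over the saddle point the calculation finds a barrier in electronic energy above the separated molecules at ωB97M-V/def2-TZVP//B3LYP-D3(BJ)/ma-def2-SVP (with p functions on hydrogen) in a conductor-like polarizable continuum model of acetonitrile that comes to 8.7 kcal/mol. On the height of the hill, the blind forecast of 22.0 kcal/mol for the barrier in electronic energy above the separated molecules at ωB97M-V/def2-TZVP//B3LYP-D3(BJ)/ma-def2-SVP (with p functions on hydrogen) in a conductor-like polarizable continuum model of acetonitrile lies 13.3 kcal/mol over the calculated value. From one side of the equation to the other, the computed result is a -49.6 kcal/mol reaction energy in electronic energy between the separate, relaxed molecules of the two sides at ωB97M-V/def2-TZVP//B3LYP-D3(BJ)/ma-def2-SVP (with p functions on hydrogen) in a conductor-like polarizable continuum model of acetonitrile. The blind forecast of -30.0 kcal/mol for the reaction energy in electronic energy between the separate, relaxed molecules of the two sides at ωB97M-V/def2-TZVP//B3LYP-D3(BJ)/ma-def2-SVP (with p functions on hydrogen) in a conductor-like polarizable continuum model of acetonitrile lies 19.6 kcal/mol over the calculated value.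

Same saddle point, other levels, worth keeping side by side: on the geometries optimised at B3LYP-D3(BJ)/ma-def2-SVP (with p functions on hydrogen), the saddle point's and those of the minima on both sides, the barrier in electronic energy above the separated molecules in a conductor-like polarizable continuum model of acetonitrile comes to 6.8 kcal/mol at B3LYP-D3(BJ)/ma-def2-SVP (with p functions on hydrogen), 5.7 kcal/mol at B3LYP-D3(BJ)/def2-TZVP, 9.3 kcal/mol at M06-2X/def2-TZVP, 8.6 kcal/mol at PBE0-D3(BJ)/def2-TZVP and 8.7 kcal/mol at ωB97M-V/def2-TZVP.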